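The bonds at stake in `C[N:5]([C:2](C(F)F)=[O:4])[SiH:6](C)C>>C/[N:5]=[C:2](\C(F)F)[O:4][SiH:6](C)C` are Si6-O4, which has to be made, and Si6-N5, which has to be broken. The step drawn here, read from left to right, is a 1,3-shift of a silyl group from nitrogen to oxygen. The left-hand molecule is an amide. Its nitrogen, N5, carries three groups: a methyl group, the silyl group through Si6, and the carbonyl carbon C2. Si6 bears two methyl groups and one hydrogen. C2 is double-bonded to O4, and its remaining partner is a difluoromethyl carbon, which has two fluorines and one hydrogen. The right-hand molecule is a silyl imidate, an isomer of the amide. Here O4 has two single bonds, one to Si6 and one to C2. N5 has two neighbours, the methyl carbon and C2. In the drawing, N5-C2 rises to a double bond and C2-O4 drops to a single bond. Across the new double bond, the methyl group on N5 is drawn trans to O4, on the same side as the difluoromethyl group. The comparison is of electronic energies in the gas phase; a reaction energy is the difference between the reactant and the product, each at its lowest located minimum; both levels are run on one set of geometries, from B3LYP-D3(BJ)/def2-SVP. This step's reaction energy reads 4.5 kcal/mol at B3LYP-D3(BJ)/def2-SVP and 2.9 kcal/mol at B3LYP-D3(BJ)/def2-TZVP: a shift of -1.6 kcal/mol. Over 198 counted steps of this class, shifts run from -2.3 kcal/mol to -1.5 kcal/mol in eight cases of ten, with a median of -1.7 kcal/mol; this step, one of those counted, lies inside that span. For a further step of this class, the estimate of the reaction energy at B3LYP-D3(BJ)/def2-TZVP is the value at B3LYP-D3(BJ)/def2-SVP less 1.7 kcal/mol; 0.6 kcal/mol is the margin (how far that span reaches from its median); what the margin covers is the shift's spread among the counted steps, not the error of either level. Worked on this step, 4.5 kcal/mol less 1.7 kcal/mol makes 2.8 kcal/mol, where B3LYP-D3(BJ)/def2-TZVP gives 2.9 kcal/mol, 0.1 kcal/mol away, inside the margin.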